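`N#Cc1cccc([S@:7](=O)[O:2][CH2:4][CH:1]=[CH2:8])c1`

Let us start with what is on the board. Sulfur S7 carries a benzene ring bearing a cyano group, a doubly bonded oxygen and the oxygen O2. O2 in turn carries the allyl chain, with C4 as its methylene end, C1 in the middle and C8 as the terminal alkene carbon. We write the whole step out: `N#Cc1cccc([S@:7](=O)[O:2][CH2:4][CH:1]=[CH2:8])c1>>N#Cc1cccc([S@@:7](=O)([CH2:8][CH:1]=[CH2:4])=[O:2])c1`. The step drawn here, read from left to right, is a [2,3] rearrangement of an allyl sulfinate to an allyl sulfone. Reading the drawing, we see that C8-S7 forms and C4-O2 breaks. On the same drawing, C1-C4 rises to a double bond, C8-C1 drops to a single bond and O2-S7 rises to a double bond. At the transition state the reacting atoms S7, O2, C4, C1 and C8 form a ring of five atoms.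

What height of barrier do we reach from the structures alone? One would expect no charge to separate and no intermediate to form. The forecaster reasoned that the five-atom array would adopt its suprafacial orbital arrangement readily. It reasoned that large, polarizable sulfur would establish the new bond at long range. The forecaster thought the ester oxygen would be a reasonably good internal leaving group. It reasoned that the cyano group would weaken the push of the sulfur lone pair. It reasoned that the same group would ease negative character on the sulfinate fragment, and that the two effects would cancel.

And where does the step end? The forecaster judged the sulfone pattern at sulfur to be markedly more stable than the sulfinate ester pattern. It reasoned that the alkene would merely move and stay terminal. The step should end clearly downhill.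

We now need energies on the board. Energies are given in electronic energy at ωB97M-V/def2-TZVP//B3LYP-D3(BJ)/def2-SVP in the gas phase, unless something else is named, and a barrier is counted from the reactant at its lowest located minimum. For the climb, the calculation arrives at a 34.8 kcal/mol barrier in electronic energy above the reactant at its lowest located minimum at ωB97M-V/def2-TZVP//B3LYP-D3(BJ)/def2-SVP in the gas phase. The blind forecast of 27.0 kcal/mol for the barrier in electronic energy above the reactant at its lowest located minimum at ωB97M-V/def2-TZVP//B3LYP-D3(BJ)/def2-SVP in the gas phase was 7.8 kcal/mol too low.

From where do we count? We have two starting points on the board: the reactant at its lowest located minimum and the minimum at the reactant end of the path. From the second of these we write down a 34.8 kcal/mol barrier in electronic energy above the minimum at the reactant end of the path at ωB97M-V/def2-TZVP//B3LYP-D3(BJ)/def2-SVP in the gas phase.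

Now we leave the structures alone and change the method. Keeping the structures of the saddle point and of the minima on both sides as B3LYP-D3(BJ)/def2-SVP gave them, the barrier in electronic energy above the reactant at its lowest located minimum in the gas phase is 34.2 kcal/mol at B3LYP-D3(BJ)/def2-SVP, 27.4 kcal/mol at B3LYP-D3(BJ)/def2-TZVP, 40.3 kcal/mol at M06-2X/6-31G(d), 40.3 kcal/mol at ωB97X-D/def2-SVP and 34.8 kcal/mol at ωB97M-V/def2-TZVP. We take the shifts one at a time. Going from B3LYP-D3(BJ)/def2-SVP to B3LYP-D3(BJ)/def2-TZVP//B3LYP-D3(BJ)/def2-SVP, in electronic energy in the gas phase, lowers the barrier, counted from the reactant at its lowest located minimum, by 6.8 kcal/mol. Next on our list, going from B3LYP-D3(BJ)/def2-SVP to M06-2X/6-31G(d)//B3LYP-D3(BJ)/def2-SVP, in electronic energy in the gas phase, raises the barrier, counted from the reactant at its lowest located minimum, by 6.1 kcal/mol. The remaining entry is this: going from B3LYP-D3(BJ)/def2-SVP to ωB97X-D/def2-SVP//B3LYP-D3(BJ)/def2-SVP, in electronic energy in the gas phase, raises the barrier, counted from the reactant at its lowest located minimum, by 6.1 kcal/mol.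

That leaves the far side of the saddle point. The path ends with a reaction energy in electronic energy between the minima at the two ends of the path at ωB97M-V/def2-TZVP//B3LYP-D3(BJ)/def2-SVP in the gas phase that comes to -11.3 kcal/mol. The same two minima show a reaction energy in electronic energy between the minima at the two ends of the path at B3LYP-D3(BJ)/def2-SVP in the gas phase that comes to 2.8 kcal/mol. The two sides show a reaction energy in electronic energy between the separate, relaxed molecules of the two sides at ωB97M-V/def2-TZVP//B3LYP-D3(BJ)/def2-SVP in the gas phase that comes to -13.3 kcal/mol. The blind forecast of -22.0 kcal/mol for the reaction energy in electronic energy between the separate, relaxed molecules of the two sides at ωB97M-V/def2-TZVP//B3LYP-D3(BJ)/def2-SVP in the gas phase was 8.7 kcal/mol too low.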